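`Cl[C:7]#[N+:1][N-:2]c1ccccc1.OC[C:4]#[CH:6]>>OC[c:4]1[n:2](-c2ccccc2)[n:1][c:7](Cl)[cH:6]1`

`Cl[C:7]#[N+:1][N-:2]c1ccccc1.CS[C:4]#[CH:6]>>CS[c:4]1[n:2](-c2ccccc2)[n:1][c:7](Cl)[cH:6]1`

Taken from left to right as drawn, the one reaction is a 1,3-dipolar cycloaddition of a nitrile imine to an alkyne and so is the other.

The single change between the two reactions is the group on C4: a hydroxymethyl group in the hydroxymethyl member, a methylthio group in the methylthio member. On the left-hand side of each stand two molecules. One, the same in both members, is the nitrile imine, a chain C7-N1-N2 with chlorine on C7, a phenyl ring on N2, a formal positive charge on N1 and a formal negative charge on N2. The other is a terminal alkyne, with its triple bond between C4 and C6 and a hydrogen on C6. On the right-hand side of each stands one molecule, a five-membered ring of C4, N2, N1, C7 and C6. In both members the right-hand side has two bonds that the left-hand side has not: C7-C6 and N2-C4 are new bonds. Gone are the triple bonds C7-N1 and C6-C4, which are ring bonds on the right-hand side, and the two formal charges. The changed group stands on C4 on both sides, directly on an atom whose bonds change: the methylene carbon of the hydroxymethyl group is bonded to C4, with its oxygen one atom further off, and the sulfur of the methylthio group is bonded to C4, with its methyl carbon one atom further off.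

Which member has the lower, that is the more negative, reaction energy is said only for differences above 1.0 kcal/mol; the same structures, those optimised at B3LYP-D3(BJ)/def2-SVP, are used at both levels; only the level changes; the reaction energies stay electronic and in the gas phase; either member's reaction energy is a difference between the separate, relaxed molecules of the two sides: right-hand side less left-hand side.

Taken at B3LYP/def2-SVP, the reaction energy is -108.5 kcal/mol in the hydroxymethyl member's case and -103.3 kcal/mol in the methylthio member's; the difference comes to 5.2 kcal/mol, and the lower value belongs to the hydroxymethyl member.

At B3LYP-D3(BJ)/def2-SVP the hydroxymethyl member shows a reaction energy of -116.3 kcal/mol, the methylthio member one of -112.7 kcal/mol; the difference comes to 3.6 kcal/mol, and the lower value belongs to the hydroxymethyl member.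

The methylthio member's reaction energy less the hydroxymethyl member's equals the energy of an exchange on paper, in which the methylthio member's reaction runs forwards and the hydroxymethyl member's backwards.

Between B3LYP/def2-SVP and B3LYP-D3(BJ)/def2-SVP the shifts in reaction energy are -7.8 kcal/mol for the hydroxymethyl member, -9.4 kcal/mol for the methylthio member; the difference reads +5.2 kcal/mol at B3LYP/def2-SVP and +3.6 kcal/mol at B3LYP-D3(BJ)/def2-SVP and so changes by 1.6 kcal/mol.

The count for this class covers 114 pairs built from 136 reactions: signs aside, the median is 7.9 kcal/mol for a reaction energy's shift and 0.5 kcal/mol for a difference's change, and 1.4 kcal/mol bounds the change in eight pairs out of ten; a lower member is named at B3LYP/def2-SVP in 94 pairs; at B3LYP-D3(BJ)/def2-SVP that member stays lower in 85, gives way in none, and the call is too close in 9; this pair is part of that count.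

In the case of one more pair from this class, the difference at B3LYP/def2-SVP serves as the estimate at B3LYP-D3(BJ)/def2-SVP, to within 1.4 kcal/mol eight times out of ten; of the 94 ranked pairs the ranking survives in 85; one reaction energy alone shifts by 7.9 kcal/mol in the median, at least double the 0.5 kcal/mol of a difference; whether either level is right in itself, these counts do not say.

This pair: a change of 1.6 kcal/mol in the difference, outside the 1.4 kcal/mol that covers eight pairs in ten; the ranking is the same both times: the hydroxymethyl member lies lower at B3LYP/def2-SVP and at B3LYP-D3(BJ)/def2-SVP.

How often such an estimate holds was counted on some computed cases of the class; for further cases it may hold less often.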